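The forecaster thought of two neutral molecules giving an ion pair on seeing `C[N:5]1CCc2cc(OCCC3CCCCC3)ccc2C1.Fc1ccc([CH2:7][Br:6])cc1>>C[N@+:5]1([CH2:7]c2ccc(F)cc2)CCc2cc(OCCC3CCCCC3)ccc2C1.[Br-:6]`. The reaction is a substitution of halide by a tertiary amine. The methyl-bearing ring nitrogen N5 has three carbon substituents, C7 is the benzylic carbon of the fluorobenzyl bromide, and a cyclohexylethyl ether chain stands on the fused benzene ring of the substrate. N5-C7 forms and C7-Br6 breaks, and the product side holds a cation with a positive charge on N5 beside bromide. OrbMol v2, a neural network potential, gave the structures and energies.

The forecaster reasoned that no surroundings would solvate the developing charges. It reasoned that electrostatics within the pair would have to pay for separating them. Three features should ease that cost: conjugation of the aromatic ring with C7, bromide as a good leaving group, and a basic, polarisable N5. Dispersion attraction between the partners should offset part of the saddle's height on the electronic surface. The forecaster reasoned that joining two molecules into one would add a free energy cost on top of that height. For the transition state the forecaster pictured both partial bonds as long. It reasoned that charge separation would require a late saddle point with C7-Br6 stretched. The forecaster expected benzylic stabilisation to keep N5 at a distance from C7.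

The scale is gas-phase free energy (Grimme, 1 M), and a barrier counts from the separated molecules, unless said otherwise. The height of the saddle point is the next question. The calculation gives a barrier that comes to 31.7 kcal/mol. Only one starting conformer was followed. The blind forecast of 23.0 kcal/mol for the barrier was 8.7 kcal/mol too low. The step has a reaction energy of 91.9 kcal/mol between the separate, relaxed molecules of the two sides.

Bond orders (Wiberg) and charges are from GFN2-xTB. The saddle point carries N5-C7 with a bond order of 0.38 at the transition state and C7-Br6 with a bond order of 0.41. The reacting atoms form an angle N5-C7-Br6 of 159° at the transition state. On the partners, the substrate has given up charge at the transition state, and the fluorobenzyl bromide has taken up charge at the transition state.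

The breaking bond comes next. The reactant has a C7-Br6 distance of 1.97 Å at the reactant end of the path. The transition state has a C7-Br6 distance of 2.64 Å at the transition state. The forecast of 2.50 Å for C7-Br6 was 0.14 Å too short, which counts as a hit. The forming bond appears in the product with an N5-C7 distance of 1.53 Å at the product end of the path. At the saddle point N5 and C7 show an N5-C7 distance of 1.97 Å at the transition state. The forecast of 2.10 Å for N5-C7 was 0.13 Å too long, which counts as a hit. The potential's model is ωB97M-V/def2-TZVPD. The uphill reaction energy belongs to the gas phase, where nothing solvates the ions that form; in a polar solvent such an alkylation as a rule runs downhill.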